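What happens in this step, atom by atom, and what does its barrier tell me about a further step of its kind?

Start with the groups on the reacting atoms in the drawing: `COc1ccccc1[N+:5]([CH-:1][C:9](C)=[CH2:8])=[CH2:2]>>COc1ccccc1[N:5]1[CH:1]=[C:9](C)[CH2:8][CH2:2]1`. As drawn, from left to right, this step is a 1,5-electrocyclisation of a C-vinyl azomethine ylide.

N5 carries the positive formal charge and an ortho-methoxyphenyl group, and a double bond joins it to C2, a methylene end. C1, its other carbon neighbour in the chain, carries the negative formal charge and one hydrogen. C9 bears a methyl group; it is bound to C1 by a single bond and to C8, the other methylene end, by a double bond. C2-C8 is the new bond, and it joins the two methylene ends. N5-C2 drops to a single bond, and so does C9-C8. C1-C9 rises to a double bond. The product has no formal charges, and its ring of five atoms runs N5, C1, C9, C8, C2.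

One level serves throughout, B3LYP-D3(BJ)/def2-SVP, and the energies are electronic; the zero of every barrier is the reactant at its lowest located minimum; a solvent model enters by single points alone, on the geometries optimised in the gas phase. From a conductor-like polarizable continuum model of acetonitrile to the SMD (solvation model based on density) continuum model of acetonitrile this step's barrier goes from 9.3 kcal/mol to 8.6 kcal/mol; that makes a shift of -0.7 kcal/mol. In the class as counted, 169 steps, the shifts centre on a median of -0.5 kcal/mol, with eight of ten inside -0.6 kcal/mol to -0.3 kcal/mol; this step, itself counted, lies below that span. Where a further step of this class comes in, the barrier in the SMD model of acetonitrile is estimated as the one in the conductor-like model of acetonitrile less 0.5 kcal/mol, plus or minus 0.2 kcal/mol, the farthest that the span runs from its median; the margin is as wide as the shift scatters in the class and says nothing of a model's accuracy. For the step at hand, 9.3 kcal/mol less 0.5 kcal/mol gives 8.8 kcal/mol; the barrier computed in the SMD model of acetonitrile is 8.6 kcal/mol; the gap, 0.2 kcal/mol, lies inside the margin; without the 0.5 kcal/mol of the rule the gap is 0.7 kcal/mol; the margin goes by the span's longer side, so a step past the end that lies nearer the median may still be inside it.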